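`COC(OC)[C:9](=[O:8])[SiH3:2]`

Start with what sits where. C9 is a carbonyl carbon: O8 is double-bonded to it, Si2 is singly bonded to it, and its third neighbour is the central carbon of a dimethoxymethyl group. That central carbon is unlabelled and bears one hydrogen and two methoxy groups, each tied on through its own oxygen. Si2 bears three hydrogens besides C9. O8 is terminal. The step as drawn: `COC(OC)[C:9](=[O:8])[SiH3:2]>>COC(OC)[C:9][O:8][SiH3:2]`. The step drawn here, read from left to right, is a 1,2-shift of silicon from carbon to oxygen in an acylsilane.

Three labelled atoms take part, Si2, C9 and O8, and all three pairs among them change. Si2-C9 breaks. Si2-O8 forms, a new bond. C9-O8 drops to a single bond. Both sides are neutral as drawn, with no formal charges and no ring, and they are isomers: the same atoms stand on each side. The dimethoxymethyl group is a spectator as drawn: the bond from C9 to its central carbon is there on both sides, and its hydrogen and both methoxy groups stay untouched. The three hydrogens on silicon stay on silicon too. The product is a siloxycarbene. New in it is the oxygen bridge: O8 now links C9 and Si2, Si2 bears O8 and its three hydrogens, and C9 is a carbene carbon with two bonds, one to O8 and one to the dimethoxymethyl carbon.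

On geometries from B3LYP-D3(BJ)/def2-SVP throughout: electronic energies in the gas phase, with barriers from the reactant at its lowest located minimum. The barrier of this step: 42.1 kcal/mol at B3LYP-D3(BJ)/def2-SVP; 34.1 kcal/mol at ωB97M-V/def2-TZVP; the move, -8.0 kcal/mol. Over 77 steps of the class, computed alike, that change has a median of -7.0 kcal/mol; its middle eight tenths run from -7.7 kcal/mol to -6.7 kcal/mol: this step lies under the lower end of that span. A next step of this class computed alike: its barrier at B3LYP-D3(BJ)/def2-SVP plus the class's median, give or take 0.7 kcal/mol, is what to expect at ωB97M-V/def2-TZVP: it held in eight of ten or more of these steps. For this step the sum did not come within the allowance: 35.1 kcal/mol, 1.0 kcal/mol from its barrier at ωB97M-V/def2-TZVP; taken as it is, the barrier at B3LYP-D3(BJ)/def2-SVP misses that at ωB97M-V/def2-TZVP by 8.0 kcal/mol; this step is one of the 77 steps counted.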